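Which groups sit on or next to the reacting atoms can be read off the reaction as drawn: `C[n:1]1[n:6][n:5][c:7](-c2ccc(-c3c(F)c(F)c(F)c(F)c3F)cc2)[n:9]1>>C[N-:1][N+:9]#[C:7]c1ccc(-c2c(F)c(F)c(F)c(F)c2F)cc1.[N:6]#[N:5]`.

As drawn, from left to right, this step is a loss of dinitrogen from a 2,5-disubstituted tetrazole to a nitrile imine.

What does the reactant carry? Its ring has five atoms, four nitrogens and one carbon. N1 bears a methyl group. C7 bears a benzene ring, and the para position of that ring carries a pentafluorophenyl group, with a single bond linking the two rings. N5, N6 and N9 carry no substituent.

How do the reacting atoms stand to one another? Going round the ring, N1 is bonded to N6, N6 to N5, N5 to C7, C7 to N9, and N9 back to N1. The methyl-bearing nitrogen and the aryl-bearing carbon are therefore both neighbours of N9, while N6 and N5 form the unsubstituted pair on the other side of the ring.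

Which bonds are lost? Two ring bonds break: C7-N5 and N1-N6. These are the two bonds that tie the pair N6 and N5 to the rest of the ring. No bond to the methyl group or to the aryl group appears among the bonds that change.

What is new in the products? The ring is gone. The larger product is an open chain in which C7 keeps the aryl group and has a triple bond to N9; N9 carries a formal positive charge, and N1, with its methyl group, carries a formal negative charge. The smaller product is dinitrogen, with N6 and N5 joined by a triple bond.

Electronic energies in the gas phase, barriers from the reactant at its lowest located minimum; both levels on geometries from B3LYP-D3(BJ)/def2-SVP.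

From M06-2X/def2-TZVP to ωB97M-V/def2-TZVP this step's barrier goes from 51.1 kcal/mol to 52.4 kcal/mol: by +1.3 kcal/mol.

Over 171 steps of the class, computed alike, that change has a median of +1.3 kcal/mol; its middle eight tenths run from +0.7 kcal/mol to +1.8 kcal/mol: this step lies inside that span.

Add the class's median to a barrier at M06-2X/def2-TZVP: in eight of ten or more of these steps the sum lay within 0.6 kcal/mol of the barrier at ωB97M-V/def2-TZVP; on a next step of the class allow for as much.

For this step too the sum came within the allowance: 52.4 kcal/mol, 0.0 kcal/mol from its barrier at ωB97M-V/def2-TZVP; without the median added the miss is 1.3 kcal/mol; this step is one of the 171 steps counted.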